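Notes on `COC(OC)[C@:2]12[CH:8]=[CH:6][C@H:9]([CH:7]=[CH:3]1)[CH2:11][CH2:10]2>>COC(OC)[c:2]1[cH:8][cH:6][cH:9][cH:7][cH:3]1.[CH2:11]=[CH2:10]`: a dimethoxymethyl group sits on C2, one of the two bridgehead carbons, and the other bridgehead, C9, carries a single hydrogen. As drawn, from left to right, this step is a retro-Diels-Alder loss of an alkene from a bicyclooctadiene to an arene.

Start with the frame of the reactant. Three two-carbon bridges join C2 to C9. One bridge is C8 and C6, joined by a double bond. A second is C3 and C7, also joined by a double bond. The third is the saturated pair C10 and C11, two methylene carbons, with C10 bonded to C2 and C11 bonded to C9. Each of C3, C6, C7 and C8 carries one hydrogen and no other substituent. The two methoxy groups stand on the carbon attached to C2, one atom out from the frame, and that carbon also carries one hydrogen. Nothing in the drawing has a formal charge.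

Now the bonds. Two bonds break, C2-C10 and C9-C11, and these are the two links that tie the saturated bridge to the bridgeheads. No new bond forms between atoms that were unbonded in the reactant. C11-C10 rises to a double bond. Around the other ring, C2-C8, C2-C3, C6-C9 and C9-C7, all drawn single in the reactant, gain double-bond character, while C8-C6 and C7-C3, the two drawn double bonds, give up double-bond character.

What is new in the products: the six-carbon ring through C2, C8, C6, C9, C7 and C3 is now an arene ring, with the dimethoxymethyl group on C2 and a hydrogen on C9, and C10 and C11 are a separate molecule of ethene.

Both barriers count from the reactant at its lowest located minimum, at B3LYP-D3(BJ)/def2-SVP, with geometries and harmonic frequencies of that level, as an ideal gas at 298.15 K and 1 atm; in this class one molecule passes through the saddle point. From electronic to Gibbs free energy a barrier adds three changes: zero-point energy, thermal enthalpy, and entropy times minus the temperature. In electronic energy 28.1 kcal/mol, in free energy 24.7 kcal/mol: this reaction's correction comes to -3.4 kcal/mol. One molecule keeps its translation and nearly all its rotation: the entropy term alone comes to -1.1 kcal/mol. 113 reactions of the class are counted: their median correction is -3.0 kcal/mol, and four of five run from -3.4 kcal/mol to -2.7 kcal/mol; here it lies at the lower end of that range. For a further reaction of the class: its electronic barrier less 3.0 kcal/mol, margin 0.4 kcal/mol: enough in at least four of five counted reactions. What the median correction gives here, 25.1 kcal/mol, misses the computed 24.7 kcal/mol by 0.4 kcal/mol: inside the margin.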